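`[H]/N=[C:8](\[C:5](N)=[CH:2]/N)[NH:1]N`

Let us draw the ring in which the bonds change: at the saddle point the reacting atoms N1, C2, C5 and C8 form a ring of four atoms. We start from the open chain, `[H]/N=[C:8](\[C:5](N)=[CH:2]/N)[NH:1]N`. C8 is the carbon with the imine nitrogen on it, and it also holds N1, the nitrogen that carries one hydrogen and an amino group. On the other side C8 is bonded to C5, which has its own amino group and a double bond to C2. C2 has one hydrogen and one amino group.

Now the product, `[H]/N=[C:8]1\[C-:5](N)[C@H:2](N)[N@@H+:1]1N`. N1 reaches across to C2 and the new bond N1-C2 forms. C5-C2 drops to a single bond. As drawn, N1 now carries a positive formal charge, and C5 carries a negative formal charge. The whole step on the board is `[H]/N=[C:8](\[C:5](N)=[CH:2]/N)[NH:1]N>>[H]/N=[C:8]1\[C-:5](N)[C@H:2](N)[N@@H+:1]1N`.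

What do we want to know about it? How high is the climb to that saddle point, and how much does the number move when we keep the structures and change the level of theory? We need a convention for this, so let us fix it: unless something else is named, an energy here is an electronic energy at B3LYP-D3(BJ)/def2-SVP in the gas phase, and a barrier is counted from the minimum at the reactant end of the path. The saddle point and the two minima come from that one optimisation, and the other levels are single points on those structures.

We take the shifts before the barriers. We begin with the level that keeps the basis set of the optimisation: set against B3LYP-D3(BJ)/def2-SVP, B3LYP/def2-SVP//B3LYP-D3(BJ)/def2-SVP moves the barrier, counted from the minimum at the reactant end of the path, by 0.2 kcal/mol, which counts as about the same, both in electronic energy in the gas phase. Then we go on to the third level, and here set against B3LYP-D3(BJ)/def2-SVP, M06-2X/def2-TZVP//B3LYP-D3(BJ)/def2-SVP raises the barrier, counted from the minimum at the reactant end of the path, by 1.8 kcal/mol, both in electronic energy in the gas phase.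

Now we write the barriers themselves in a row under the drawing: with the saddle point and the minima on both sides kept as optimised at B3LYP-D3(BJ)/def2-SVP, the barrier in electronic energy above the minimum at the reactant end of the path in the gas phase comes to 54.3 kcal/mol at B3LYP-D3(BJ)/def2-SVP, 54.4 kcal/mol at B3LYP/def2-SVP and 56.1 kcal/mol at M06-2X/def2-TZVP.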